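`Br[C:2]#[N+:3][O-:7].[CH2:5]=[S:1]`

One group separates these two reactions: a hydrogen on C5 of `C=S` is replaced by a methyl group in `CC=S`. The other partner, `[O-][N+]#CBr`, stays the same. For the hydrogen member the reaction is drawn as `Br[C:2]#[N+:3][O-:7].[CH2:5]=[S:1]>>Br[C:2]1=[N:3][O:7][CH2:5][S:1]1`, and for the methyl member as `Br[C:2]#[N+:3][O-:7].C[CH:5]=[S:1]>>C[C@@H:5]1[O:7][N:3]=[C:2](Br)[S:1]1`.

What has to be known about the drawn structures? The product holds a ring of five atoms: S1, C2, N3, O7 and C5. Two new bonds close it: C2-S1 forms and O7-C5 forms, while S1-C5 drops to a single bond and C2-N3 drops from a triple to a double bond. The methyl group therefore stands directly on a reacting atom, one that gains a bond, and this alone settles nothing. Does the group alter the height of the step? Does it touch only the bond that ends on its own carbon, or also the one at the opposite side of the ring? Where does charge sit, and where does the step end?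

Each of these needs a number, and each number needs its terms. What follows is electronic energy at ωB97M-V/def2-TZVP on geometries from B3LYP-D3(BJ)/def2-SVP in the gas phase wherever nothing else is named, with each barrier counted from the separated molecules. How high are the two barriers, then? Going from the hydrogen member to the methyl member raises the barrier in electronic energy above the separated molecules at ωB97M-V/def2-TZVP//B3LYP-D3(BJ)/def2-SVP in the gas phase by 1.3 kcal/mol, from 0.9 kcal/mol to 2.2 kcal/mol.

One figure for the whole step says nothing yet about the transition states themselves, so these have to be examined bond by bond. The charges are IAO charges and the bond orders are of Wiberg's kind, in the IAO basis, at B3LYP-D3(BJ)/def2-SVP. Where on the path do these saddle points stand? The transition state is early in both members.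

The methyl group stands on C5. The bond that ends on this atom is O7-C5. How long is it in each member? The hydrogen member has an O7-C5 distance of 2.36 Å at the transition state of the hydrogen member, and the methyl member has an O7-C5 distance of 2.39 Å at the transition state of the methyl member. What of the opposite side of the ring, where C2-S1 forms? The two members are about the same in the C2-S1 distance and the charge on C2, all at the transition state. How evenly do the two new bonds form? At the transition state of the hydrogen member, C2-S1 and O7-C5 are about equally far along.

Charge is the next thing to check, beginning on the substituted atom itself. The charge on C5 at the transition state of the methyl member, -0.16 e, is more positive than that at the transition state of the hydrogen member, -0.33 e. What about S1, the atom bonded to C5 in both structures? The charge on S1 at the transition state of the hydrogen member, -0.03 e, is more positive than that at the transition state of the methyl member, -0.06 e. And O7, the atom that meets C5? The optimised structures have O7 with a charge of -0.28 e at the transition state of the hydrogen member and O7 with a charge of -0.30 e at the transition state of the methyl member.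

Where does each step end? The reaction energy in electronic energy between the separate, relaxed molecules of the two sides at ωB97M-V/def2-TZVP//B3LYP-D3(BJ)/def2-SVP in the gas phase for the methyl member, -55.2 kcal/mol, is higher than that for the hydrogen member, -56.3 kcal/mol.

And what of the two barriers from the method that produced the geometries? The barrier in electronic energy above the separated molecules at B3LYP-D3(BJ)/def2-SVP in the gas phase for the hydrogen member, -2.6 kcal/mol, and that for the methyl member, -1.6 kcal/mol, are about the same.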